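`C[CH2:6][CH2:2][N:3](N)[CH:9](N)N`

Which bonds have to be made and broken here: C6-H9, C9-H9 and C2-C6? You can read them off the reaction as drawn: `C[CH2:6][CH2:2][N:3](N)[CH:9](N)N>>N[N+:3]([C-:9](N)N)=[CH2:2].C[CH3:6]`. This step is classed by the bonds that change in it: a carbon-hydrogen bond forms, a carbon-carbon bond breaks, a carbon-hydrogen bond breaks and a carbon-nitrogen single bond becomes a double bond; the other members are steps that start from one molecule, taken from two public data sets and computed anew, that share this pattern. Of a structure only the changing bonds, and which of them have an atom in common, decide on membership; 9 non-hydrogen atoms is the largest member's size.

What is the starting molecule? It is `C[CH2:6][CH2:2][N:3](N)[CH:9](N)N`, a single open-chain molecule. A methyl group sits on C6, C6 is joined to C2, and C2 is joined to N3. N3 has three neighbours: C2, C9 and an amino group. C9 bears N3, two amino groups and H9. How are the reacting atoms linked? The path from C6 to C9 runs through C2 and N3. What happens to H9? C9-H9 breaks and C6-H9 forms, in the same step. C2-C6 breaks as well, and one molecule becomes two. C6, with its methyl group and the former H9, leaves as ethane, `CC`. And the other product? In `[CH2:2]=[N+:3](N)[C-:9](N)N` you find three new features: C2 is a methylene end with a double bond to N3, N3 bears a formal positive charge, and C9 bears a formal negative charge and no hydrogen.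

In this class one molecule passes through the saddle point; its barriers here are measured from the minimum at the reactant end of the path, at B3LYP-D3(BJ)/def2-SVP, gas phase, on that level's own geometries and harmonic frequencies. The energy that vibrations keep at absolute zero, the zero-point energy, differs between starting point and saddle point: that difference is added to the electronic barrier. This step has an electronic barrier of 78.4 kcal/mol; with zero-point energy it stands at 72.4 kcal/mol: a correction of -6.0 kcal/mol. Four in five of 38 counted steps of the class show a correction from -6.3 kcal/mol to -3.9 kcal/mol, median -5.7 kcal/mol; this step's correction lies inside that range. The rule to carry over: electronic barrier less 5.7 kcal/mol gives the barrier with zero-point energy, within 1.8 kcal/mol for at least four in five counted steps. For this step the median correction gives 72.7 kcal/mol, the computed barrier 72.4 kcal/mol: a gap of 0.3 kcal/mol, inside the margin. This step's electronic barrier is better taken from ωB97M-V/def2-TZVP, which on the same geometries gives 86.8 kcal/mol.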